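Start with what hangs on the reacting carbons in `C1CC1/[CH:2]=[CH:1]/[CH:4]=[CH2:3].C[C:5]([N+](=O)[O-])=[CH2:9]>>C[C@:5]1([N+](=O)[O-])[CH2:3][CH:4]=[CH:1][C@H:2](C2CC2)[CH2:9]1`. On the chain, C2 carries the cyclopropyl ring and C3 is a methylene end. On the other molecule, C5 carries both the methyl group and the nitro group, and C9 is a methylene end. So one new bond has to join C3 to C5, and the other has to join C2 to C9. C3-C5 and C2-C9 are the two bonds that form, and they close a six-membered ring. C4-C1 rises to a double bond. C3-C4 drops to a single bond, C1-C2 drops to a single bond and C5-C9 drops to a single bond.

As drawn, from left to right, this step is a Diels-Alder reaction.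

Anyone planning this step wants one number: how high is the barrier? Which number is that, when one saddle point can be quoted in several kinds of energy? And how far apart do those figures stand?

The level is ωB97M-V/def2-TZVP//B3LYP-D3(BJ)/def2-SVP in the gas phase, the energies are given in electronic energy and a barrier is counted from the separated molecules, unless something else is named. The figure to start from is a barrier of 17.1 kcal/mol at ωB97M-V/def2-TZVP//B3LYP-D3(BJ)/def2-SVP in the gas phase, in electronic energy, above the separated molecules.

Now take the kinds of energy one at a time, all for the same saddle point. What does zero-point energy do to that figure? The step carries a barrier of 19.1 kcal/mol at ωB97M-V/def2-TZVP//B3LYP-D3(BJ)/def2-SVP in the gas phase, in electronic energy with zero-point energy, above the separated molecules. And enthalpy? Here the calculation reports a barrier of 18.2 kcal/mol at ωB97M-V/def2-TZVP//B3LYP-D3(BJ)/def2-SVP in the gas phase, in enthalpy, above the separated molecules.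

Then comes free energy, the kind I look at when planning a reaction. The harmonic treatment brings a barrier of 33.0 kcal/mol at ωB97M-V/def2-TZVP//B3LYP-D3(BJ)/def2-SVP in the gas phase, in free energy (harmonic, 1 atm), above the separated molecules. The treatment of low modes after Grimme places each vibration's entropy between that of a harmonic oscillator and that of a free rotor, the softer the vibration the closer to the rotor, and leaves zero-point energy and enthalpy harmonic. With that treatment the step shows a barrier of 33.3 kcal/mol at ωB97M-V/def2-TZVP//B3LYP-D3(BJ)/def2-SVP in the gas phase, in free energy (low modes after Grimme, 1 atm), above the separated molecules.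

One choice remains, the standard state, and each of the two free-energy treatments has a figure for it. The harmonic one comes out as a barrier of 31.1 kcal/mol at ωB97M-V/def2-TZVP//B3LYP-D3(BJ)/def2-SVP in the gas phase, in free energy (harmonic, 1 M), above the separated molecules. The one with the low modes comes out as a barrier of 31.4 kcal/mol at ωB97M-V/def2-TZVP//B3LYP-D3(BJ)/def2-SVP in the gas phase, in free energy (low modes after Grimme, 1 M), above the separated molecules.

Where does the step lead, once the ring has closed? The path closes with a -45.1 kcal/mol reaction energy at ωB97M-V/def2-TZVP//B3LYP-D3(BJ)/def2-SVP in the gas phase, in electronic energy, between the minima at the two ends of the path. The same path shows a -40.6 kcal/mol reaction energy at B3LYP-D3(BJ)/def2-SVP in the gas phase, in electronic energy, between the minima at the two ends of the path.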